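`C[C:1]([CH:9]=[CH2:2])=[CH2:5].CC(=O)OC[CH:7]=[O:6]`

Six reacting atoms make up the ring in which the bonds change at the transition state. They come from two molecules, a diene and a carbonyl partner that carries an acetoxymethyl group on C7: `C[C:1]([CH:9]=[CH2:2])=[CH2:5].CC(=O)OC[CH:7]=[O:6]>>CC(=O)OC[C@H:7]1[CH2:5][C:1](C)=[CH:9][CH2:2][O:6]1`.

The step drawn here, read from left to right, is a hetero-Diels-Alder reaction of a diene with a heterodienophile.

Which bonds does the drawing ask to change? C5-C7 forms between one diene end and the carbonyl carbon, and C2-O6 closes the ring from the other diene end to the oxygen. C7-O6 drops to a single bond. C5-C1 and C9-C2 each drop to a single bond, while C1-C9 rises to a double bond. The methyl group stays on C1, and the acetoxymethyl group stays on C7. The product holds a ring of six atoms, one of them oxygen. The transition state is endo, with acetoxymethyl as the reference group.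

How high does this one saddle point stand over the two separated molecules, and does the answer stay the same from one kind of energy to the next? Here the level is ωB97M-V/def2-TZVP//B3LYP-D3(BJ)/def2-SVP in the gas phase, energies are told in electronic energy and a barrier is measured from the separated molecules, save where something else is named. The step faces a 22.8 kcal/mol barrier in electronic energy above the separated molecules at ωB97M-V/def2-TZVP//B3LYP-D3(BJ)/def2-SVP in the gas phase.

What happens to that number once vibration enters the account? Zero-point energy is the energy of vibration that a molecule retains at absolute zero. Counting it, the step faces a 24.7 kcal/mol barrier in electronic energy with zero-point energy above the separated molecules at ωB97M-V/def2-TZVP//B3LYP-D3(BJ)/def2-SVP in the gas phase.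

What does enthalpy make of the same saddle point? The calculation assigns the step a 23.9 kcal/mol barrier in enthalpy above the separated molecules at ωB97M-V/def2-TZVP//B3LYP-D3(BJ)/def2-SVP in the gas phase.

And free energy? The harmonic treatment brings a 37.5 kcal/mol barrier in free energy (harmonic, 1 atm) above the separated molecules at ωB97M-V/def2-TZVP//B3LYP-D3(BJ)/def2-SVP in the gas phase.

Does the treatment of the low modes move this figure? Here the step has a 38.4 kcal/mol barrier in free energy (low modes after Grimme, 1 atm) above the separated molecules at ωB97M-V/def2-TZVP//B3LYP-D3(BJ)/def2-SVP in the gas phase.

What remains is the standard state, which comes as the final term. With the harmonic treatment the step has a 35.6 kcal/mol barrier in free energy (harmonic, 1 M) above the separated molecules at ωB97M-V/def2-TZVP//B3LYP-D3(BJ)/def2-SVP in the gas phase. With the low modes treated as above, the same saddle point carries a 36.5 kcal/mol barrier in free energy (low modes after Grimme, 1 M) above the separated molecules at ωB97M-V/def2-TZVP//B3LYP-D3(BJ)/def2-SVP in the gas phase.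

Where does the step lead, once the ring has closed? The path shows a -24.2 kcal/mol reaction energy in electronic energy between the minima at the two ends of the path at B3LYP-D3(BJ)/def2-SVP in the gas phase. The step ends with a -25.1 kcal/mol reaction energy in electronic energy between the minima at the two ends of the path at ωB97M-V/def2-TZVP//B3LYP-D3(BJ)/def2-SVP in the gas phase.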